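Notes to self on the ring closure of `CC(=C=O)CN` to `CC1C(=O)C1N`, labelled as `C[C:5](=[C:6]=O)[CH2:8]N>>C[CH:5]1[C:6](=O)[CH:8]1N`.

Start with the drawing. C5 carries a methyl group, is double-bonded to C6, and is single-bonded to C8. C6 is the middle carbon of the cumulated unit and bears the oxygen. C8 is a methylene carbon with an amino group on it, and H8 is one of its hydrogens. In the product C5, C6 and C8 make up a three-membered ring, with the carbonyl group kept on C6, the amino group still on C8 and the methyl group still on C5.

What has to happen, then? C8-H8 breaks and C5-H8 forms, so the hydrogen moves from one carbon to its neighbour. C8-C6 forms, which closes the ring. C5-C6 drops to a single bond. At the saddle point the reacting atoms C5, C6, C8 and H8 form a ring of four atoms.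

The geometries come from a single optimisation, and the other levels are single points on the saddle point and the minima on both sides. Convention for everything below: the level is B3LYP-D3(BJ)/def2-SVP in the gas phase and the energies are given in electronic energy, unless something else is named; a barrier is counted from the minimum at the reactant end of the path.

The questions for these notes: how far does the barrier of this step differ between these levels, and which way does each shift go?

Shifts come before absolute values. Going to the Minnesota-type level, in electronic energy in the gas phase, the change from B3LYP-D3(BJ)/def2-SVP to M06-2X/def2-TZVP//B3LYP-D3(BJ)/def2-SVP raises the barrier, counted from the minimum at the reactant end of the path, by 2.2 kcal/mol. Going to the range-separated level, in electronic energy in the gas phase, the change from B3LYP-D3(BJ)/def2-SVP to ωB97M-V/def2-TZVP//B3LYP-D3(BJ)/def2-SVP moves the barrier, counted from the minimum at the reactant end of the path, by 0.2 kcal/mol, which counts as about the same.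

Now the heights themselves, same order of levels. For this hydrogen shift with ring closure, the barrier in electronic energy above the minimum at the reactant end of the path in the gas phase, always with the saddle point and the minima on both sides as optimised at B3LYP-D3(BJ)/def2-SVP, comes to 67.0 kcal/mol at B3LYP-D3(BJ)/def2-SVP, 69.2 kcal/mol at M06-2X/def2-TZVP and 67.2 kcal/mol at ωB97M-V/def2-TZVP.

How do the two ends of the path compare in energy? At the geometry's own level the calculation finds an 18.2 kcal/mol reaction energy in electronic energy between the minima at the two ends of the path at B3LYP-D3(BJ)/def2-SVP in the gas phase. The next single point yields an 18.4 kcal/mol reaction energy in electronic energy between the minima at the two ends of the path at M06-2X/def2-TZVP//B3LYP-D3(BJ)/def2-SVP in the gas phase. The remaining one comes out with an 18.2 kcal/mol reaction energy in electronic energy between the minima at the two ends of the path at ωB97M-V/def2-TZVP//B3LYP-D3(BJ)/def2-SVP in the gas phase.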